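Look at what sits on the reacting atoms, and start with `CC[C:5]#[N+:9][CH2-:7].CCC(=O)/[CH:4]=[CH:2]\C>>CCC(=O)[C@H:4]1[C:5](CC)=[N:9][CH2:7][C@H:2]1C`. C4 carries the propanoyl group, C2 carries a methyl group, C5 carries an ethyl group, and C7 is a bare methylene end. Now replace the propanoyl group with an isopropyl group and you have `CC[C:5]#[N+:9][CH2-:7].CC(C)/[CH:4]=[CH:2]\C>>CC[C:5]1=[N:9][CH2:7][C@@H:2](C)[C@H:4]1C(C)C`. That is the whole change. Where does it sit? On C4, directly on an atom that gains a bond. C5-C4 forms here, and C7-C2 forms at the other alkene carbon. Each product is a five-membered ring.

What would a forecaster make of these structures? The forecaster expected that C7 would carry the nucleophilic character of the dipole (probably a mistake, as the more nucleophilic end of a simple nitrile ylide is usually the nitrile carbon, here C5) and that the alkene's vacant orbitals would decide the barrier. It reasoned that the alkyl groups of the isopropyl alkene would push density into the double bond and raise its vacant orbital. The forecaster reasoned that the ketone carbonyl of the propanoyl alkene would pull density out and lower that orbital, with the largest coefficient on C2, where C7 attaches. The forecaster expected the branched group on C4 to add a penalty as C5 closes, and it expected the slimmer planar acyl group to add a smaller one. Both effects should point the same way, so the forecaster expected a clearly lower barrier for the propanoyl member, and it guessed a size for the gap.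

Energies are given in electronic energy at ωB97M-V/def2-TZVP//B3LYP-D3(BJ)/def2-SVP in the gas phase and a barrier is counted from the separated molecules, unless something else is named. The blind forecast that the propanoyl member would have the lower barrier holds: the barrier in electronic energy above the separated molecules at ωB97M-V/def2-TZVP//B3LYP-D3(BJ)/def2-SVP in the gas phase for the isopropyl member, 9.6 kcal/mol, is higher than that for the propanoyl member, 1.1 kcal/mol. On the size of the gap, the blind forecast of 7.0 kcal/mol for the gap by which the propanoyl member would lie below the other, both barriers taken in electronic energy above the separated molecules at ωB97M-V/def2-TZVP//B3LYP-D3(BJ)/def2-SVP in the gas phase, came out 1.5 kcal/mol too small, which counts as a hit.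

What does the one group do to the barrier? The barrier in electronic energy above the separated molecules at ωB97M-V/def2-TZVP//B3LYP-D3(BJ)/def2-SVP in the gas phase of the isopropyl member lies 8.5 kcal/mol above that of the propanoyl member.

Now go to the transition states, and ask at C4, where the group sits. C5-C4 at the transition state of the propanoyl member, 2.55 Å, is longer than that bond at the transition state of the isopropyl member, 2.49 Å. And how do the two forming bonds compare within each member? C7-C2 at the transition state of the propanoyl member, 2.40 Å, is shorter than C5-C4, 2.55 Å, and C7-C2 at the transition state of the isopropyl member, 2.43 Å, is shorter than C5-C4, 2.49 Å.

Bond orders are Wiberg bond orders in the IAO basis, at B3LYP-D3(BJ)/def2-SVP. How far have the bonds come by then? C7-C2 and C5-C4 are about equally far along at the transition state of the isopropyl member. Across the pair, the mean share of their change in bond order that the two forming bonds have made at the transition state of the propanoyl member, 22%, and that at the transition state of the isopropyl member, 24%, are about the same. The transition state is early in both members.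

How evenly do the two bonds change? The synchronicity at the transition state of the propanoyl member, 0.74, is smaller than that at the transition state of the isopropyl member, 0.95.

Where does the step end? The reaction energy in electronic energy between the separate, relaxed molecules of the two sides at ωB97M-V/def2-TZVP//B3LYP-D3(BJ)/def2-SVP in the gas phase for the propanoyl member, -76.3 kcal/mol, and that for the isopropyl member, -75.5 kcal/mol, are about the same.

Finally, you can look at the level that supplied the geometries: the barrier in electronic energy above the separated molecules at B3LYP-D3(BJ)/def2-SVP in the gas phase for the isopropyl member, 6.8 kcal/mol, is higher than that for the propanoyl member, -1.9 kcal/mol.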